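`C[C@H:3]1[C:5](=[O:2])[CH2:9][CH:7]=[C:6]1Br`

I start with what sits where. C5 is the carbonyl carbon, with O2 double-bonded to it, and it has no hydrogen. Its two ring neighbours are C3 and C9. C3 carries a methyl group and one hydrogen. C9 is a methylene carbon. C6 is bonded to C3 and carries bromine. C7 carries one hydrogen, is double-bonded to C6 and is bonded to C9. Going round from C3 away from C5, I meet C6, C7 and C9 in that order. That makes a ring of five atoms.

I write the step down: `C[C@H:3]1[C:5](=[O:2])[CH2:9][CH:7]=[C:6]1Br>>C/[CH:3]=[C:6](/Br)[CH:7]=[CH2:9].[C-:5]#[O+:2]`.

The step drawn here, read from left to right, is a cheletropic loss of carbon monoxide from a cyclic ketone to a diene.

Now I read the bond changes off the drawing. C3-C5 breaks. C9-C5 breaks. That frees C5, and it leaves with O2 as `[C-]#[O+]`. C3-C6 rises to a double bond. C7-C9 rises to a double bond. C6-C7 drops to a single bond. The four remaining ring carbons end up as the diene `[CH2:9]=[CH:7]/[C:6](Br)=[CH:3]\C`, with bromine on C6 and the methyl group on C3. I hold on to those labels, and every later step hangs on them.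

Before any number, I set down what a forecaster expected from these structures. The forecaster reasoned that the electrons of the stretching bonds would flow into the new double bonds. It reasoned that nothing in the system would offer a stable intermediate between the closed ring and the free diene plus carbon monoxide. The path should therefore run in one stage.

The forecaster argued that the two breaking bonds would not be equivalent. It thought the methyl group on C3 and the bromine on C6 would support radical or cation character at C3 better than the unsubstituted methylene carbon C9 could, though it was probably mistaken about the bromine, which would sit on the middle carbon of the resulting allyl unit and so could not delocalise that radical or charge. It expected C3-C5 to change before C9-C5.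

The forecaster reasoned that two strong carbon-carbon bonds would have to weaken before the carbon monoxide triple bond and the diene conjugation could pay back the cost. It thought the methyl group and the bromine would lower the climb only weakly. It judged that the product side would lie roughly thermoneutral to somewhat uphill, and it pictured substantial but incomplete cleavage of both bonds at the transition state. It expected that transition state to be central.

Now I walk the path from the reactant end. I fix two conventions. Barriers are counted from the minimum at the reactant end of the path; unless something else is named they are given in electronic energy, in the gas phase, at B3LYP-D3(BJ)/def2-SVP. By bond order is meant the Wiberg bond order in the IAO basis, by charge the IAO charge.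

At each stop I write down one energy, two lengths and two bond orders. My opening stop is at the start of the stretch, and I look at the ring bonds on C5.

3% into the stretch of the path in which the bonds change, the electronic energy at B3LYP-D3(BJ)/def2-SVP in the gas phase stands at 20.8 kcal/mol above the minimum at the reactant end of the path; C3-C5 is 1.60 Å long (bond order 0.89), C9-C5 is 1.65 Å long (0.89).

Next I look for the top of the path. Where does the transition state lie? The transition state comes at 54% of the stretch of the path in which the bonds change. The climb to it comes out as a 56.6 kcal/mol barrier in electronic energy above the minimum at the reactant end of the path at B3LYP-D3(BJ)/def2-SVP in the gas phase. Beside that figure I set a 59.4 kcal/mol barrier in electronic energy above the minimum at the reactant end of the path at ωB97M-V/def2-TZVP//B3LYP-D3(BJ)/def2-SVP in the gas phase. On the height of the climb, the blind forecast of 48.0 kcal/mol for the barrier in electronic energy above the minimum at the reactant end of the path at B3LYP-D3(BJ)/def2-SVP in the gas phase was 8.6 kcal/mol too low.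

How far have the bonds come at the top? The blind forecast that the transition state would be central holds: judged by how far the bond changes have come, the transition state is central.

Now the timing of the two ring bonds. I take them one by one. C3-C5 is half changed at 49% of the stretch of the path in which the bonds change, and C9-C5 is half changed at 45% of that stretch. The blind forecast that C3-C5 would change before C9-C5 along the path stays open: the calculation does not settle it.

And the shape of the whole path? The forecast that the path would run in one stage holds: along the path the bonds change in one stage.

I go on past the saddle point and look at the same two bonds again.

74% into the stretch of the path in which the bonds change, the electronic energy at B3LYP-D3(BJ)/def2-SVP in the gas phase stands at 51.5 kcal/mol above the minimum at the reactant end of the path; C3-C5 is 2.31 Å long (bond order 0.19), C9-C5 is 2.42 Å long (0.15). At 74% of that stretch the path is not yet at its end: the energy there lies 23.1 kcal/mol above the minimum at the product end of the path. The calculation gives a 28.4 kcal/mol reaction energy in electronic energy between the minima at the two ends of the path at B3LYP-D3(BJ)/def2-SVP in the gas phase. In electronic energy at this level, the product side lies higher than the forecaster's guess of roughly thermoneutral to somewhat uphill.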